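On seeing `N#CC[N:4]=[N+:2]=[N-:1].Fc1c(F)c(F)c([C:7]#[CH:5])c(F)c1F>>N#CC[n:4]1[n:2][n:1][c:7](-c2c(F)c(F)c(F)c(F)c2F)[cH:5]1`, the forecaster thought at once of a ring closing in a single transition state. The step drawn here, read from left to right, is a 1,3-dipolar cycloaddition of an azide to an alkyne. Partner A is `N#CC[N:4]=[N+:2]=[N-:1]`, which bears N1, N2 and N4, and partner B is `[CH:5]#[C:7]c1c(F)c(F)c(F)c(F)c1F`, which bears C5 and C7. In the drawing, N1 is the terminal nitrogen of the chain, N2 is its central nitrogen, and N4 is the nitrogen that bears the cyanomethyl group. C5 is the alkyne carbon that carries hydrogen, and C7 is the alkyne carbon that carries the pentafluorophenyl ring. Two bonds form, N4-C5 and N1-C7. The nitrogen chain supplies three ring atoms and the alkyne supplies two, so the product is a five-membered ring with N4, N2, N1, C7 and C5 in sequence around it. The cyanomethyl group stays on N4 and the aryl ring stays on C7.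

The forecaster reasoned that the pentafluorophenyl group would draw electrons from the triple bond and lower its empty orbital. It reasoned that partner B would then be the electron-poor side and partner A the electron-rich side of the encounter. The forecaster thought that the cyanomethyl group on N4 would reduce the electron richness of partner A a little, and that this would push the other way more weakly. The forecaster argued that partner A would lose its linear geometry and that partner B would have to bend. The forecaster concluded that the barrier should come down somewhat with the aryl group, and that the bending should still exact a price in energy. The forecaster expected the aryl group to polarize the triple bond and to make the terminal carbon C5 the more electrophilic end. It expected N4-C5 to be the more advanced of the two new bonds for that reason. The forecaster expected N1-C7 to be the less advanced one because of the ortho fluorines of the aryl ring and the weaker electrophilicity of C7. The forecaster pictured a saddle point central along the path.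

What does the calculation show? The optimised saddle point has a single imaginary frequency of 421i cm-1, and the path has a single stage. Of the stretching of the two forming bonds in the imaginary mode, N4-C5 makes up 47%; of the stretching of the two forming bonds in the imaginary mode, N1-C7 makes up 53%.

How far apart do the reacting atoms stand at this point? At the terminal carbon the optimised structure has N4-C5 at 2.11 Å at the transition state, and the forecast of 2.15 Å for N4-C5 came out 0.04 Å too long, which counts as a hit. The finished ring has N4-C5 at 1.36 Å at the product end of the path. At the aryl-bearing carbon the saddle point has N1-C7 at 2.29 Å at the transition state. The forecast of 2.30 Å for N1-C7 came out 0.01 Å too long, which counts as a hit. The finished ring has N1-C7 at 1.37 Å at the product end of the path.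

Distances are one measure of the structure, and electron sharing is another. The bond orders are of Wiberg's kind, in the IAO basis and the charges are IAO charges, at B3LYP-D3(BJ)/def2-SVP. The saddle point has N4-C5 with a bond order of 0.31 at the transition state and N1-C7 with a bond order of 0.25. The bonds already present among the reacting atoms include N4-N2 with a bond order of 1.41, N2-N1 with a bond order of 2.19 and C5-C7 with a bond order of 2.49. How much of the change in the new bonds has happened here? N4-C5 stands at 24% of its change in bond order, and N1-C7 stands at 19% of its change in bond order. On average the two forming bonds stand at 22% of their change in bond order. As for its position on the path, the blind forecast that the transition state would be central does not hold: the transition state is early.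

Electrons also pass between the two molecules. Partner A has given up 0.03 e of charge at the transition state, and partner B has taken up 0.03 e of charge at the transition state. And how are the frontier orbitals of the two partners placed? Partner A has the HOMO of partner A at -7.9 eV at B3LYP-D3(BJ)/def2-SVP and the LUMO of partner A at -1.6 eV at B3LYP-D3(BJ)/def2-SVP. Partner B has the HOMO of partner B at -7.2 eV at B3LYP-D3(BJ)/def2-SVP and the LUMO of partner B at -1.8 eV at B3LYP-D3(BJ)/def2-SVP. The gap from the HOMO of partner A to the LUMO of partner B at B3LYP-D3(BJ)/def2-SVP, 6.0 eV, is larger than the gap from the HOMO of partner B to the LUMO of partner A at B3LYP-D3(BJ)/def2-SVP, 5.6 eV.

What remains is the energy of the step. What follows is free energy (harmonic, 1 atm) at ωB97M-V/def2-TZVP on geometries from B3LYP-D3(BJ)/def2-SVP in the gas phase, with each barrier counted from the complex of the two partners, wherever nothing else is named. What does it cost to bring the two molecules into the geometry of the saddle point? The electronic distortion energy of partner A at B3LYP-D3(BJ)/def2-SVP in the gas phase, 17.2 kcal/mol, is larger than that of partner B, 8.4 kcal/mol. Against that cost stands an electronic interaction energy of -11.7 kcal/mol between the two distorted partners at the transition state at B3LYP-D3(BJ)/def2-SVP in the gas phase. The 17.2 kcal/mol of electronic energy to distort partner A, the 8.4 kcal/mol of electronic energy to distort partner B and the electronic interaction energy of -11.7 kcal/mol between them add up to the barrier of 13.9 kcal/mol in electronic energy above the separated molecules at B3LYP-D3(BJ)/def2-SVP in the gas phase. The balance of the whole step shows a reaction energy that comes to -61.0 kcal/mol between the minima at the two ends of the path, in free energy (harmonic, 1 atm) at ωB97M-V/def2-TZVP//B3LYP-D3(BJ)/def2-SVP in the gas phase. For the climb itself, the calculation gives a 26.2 kcal/mol barrier above the complex of the two partners, in free energy (harmonic, 1 atm) at ωB97M-V/def2-TZVP//B3LYP-D3(BJ)/def2-SVP in the gas phase. The blind forecast of 27.0 kcal/mol for the barrier in free energy (harmonic, 1 atm) above the complex of the two partners at ωB97M-V/def2-TZVP//B3LYP-D3(BJ)/def2-SVP in the gas phase came out 0.8 kcal/mol too high, which counts as a hit.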